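Which bonds have to be made and broken in `O=[C:8]=[CH:9]F.FC[CH:1]=[O:6]>>O=[C:8]1[C@H:9](F)[C@@H:1](CF)[O:6]1`? Two bonds form: C9-C1 joins the fluorine-bearing carbon of the ketene to the aldehyde carbon, and C8-O6 joins the carbonyl carbon of the ketene to the aldehyde oxygen. No bond breaks outright. C9-C8 drops to a single bond, and C1-O6 drops to a single bond.

What does each partner bring to these changes? The ketene `O=[C:8]=[CH:9]F` has two cumulated double bonds, one from its terminal oxygen to C8 and one from C8 to C9, and C9 carries a fluorine and a hydrogen. The aldehyde `[O:6]=[CH:1]CF` has its double bond between C1 and O6, and C1 carries a hydrogen and a fluoromethyl group. Neither partner holds a ring, and no atom in either bears a formal charge as drawn.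

What comes out? One molecule, `O=[C:8]1[O:6][C@H:1](CF)[C@H:9]1F`, holds every atom of both partners, and nothing is lost. It is a lactone with a four-membered ring. Read round the ring, the atoms run C8, C9, C1, O6 and back to C8. C8 keeps its double bond to the oxygen that stays outside the ring.

Where do the substituents end up? The fluorine stays on C9 and the fluoromethyl group stays on C1, so these two groups stand on neighbouring ring atoms. C9 and C1 each carry four different groups in the product, so the structure as drawn fixes a configuration at both.

How high is the saddle point on the way from the two partners to this lactone? Energies are electronic, at B3LYP-D3(BJ)/def2-SVP; the barrier is counted from the complex of the two partners; each number in a solvent rests on single points at the gas-phase geometries and is set against the gas phase; 0.5 kcal/mol or less counts as about the same. For this step the calculation finds a barrier of 15.9 kcal/mol in the gas phase.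

The conductor-like model lowers the barrier by 1.4 kcal/mol in acetonitrile and lowers it by 0.7 kcal/mol in toluene. SMD lowers the barrier by 2.2 kcal/mol in acetonitrile and lowers it by 1.2 kcal/mol in toluene. Between the conductor-like model and SMD the barrier differs most for acetonitrile: by 0.8 kcal/mol, SMD's being the lower.

Charges are IAO charges. The labelled atoms are C8, the carbonyl carbon of the ketene; C9, its fluorine-bearing carbon; C1, the aldehyde carbon; and O6, the aldehyde oxygen: C9-C1 forms, C8-O6 forms, C9-C8 drops to a single bond and C1-O6 drops to a single bond. At the transition state the labelled atoms bear about as much charge, signs aside, as at the reactant end of the path. In every 100 steps computed alike whose labelled atoms bear about as much charge, signs aside, at the transition state, acetonitrile in the conductor-like model lowers the barrier in 51, raises it in 16 and leaves it about the same in 33: this step belongs to the 51 with the lower barrier; in SMD acetonitrile lowers this step's barrier.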